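Question: which bonds change when the ring ketone drawn here comes apart, and how high is the barrier of that step?

In `Cl[C:9]1=[C:1](c2ccccc2)[CH2:3][C:7](=[O:5])[CH2:2]1>>[O+:5]#[C-:7].Cl[C:9](=[CH2:2])[C:1](c1ccccc1)=[CH2:3]`, the carbonyl carbon C7 carries O5 and stands between two methylene carbons, C2 and C3. As drawn, from left to right, this step is a cheletropic loss of carbon monoxide from a cyclic ketone to a diene. The reactant `[O:5]=[C:7]1[CH2:2][C:9](Cl)=[C:1](c2ccccc2)[CH2:3]1` is a ring of five carbon atoms, with C2 bonded to C9, which bears the chlorine atom, and C3 bonded to C1, which bears the phenyl group. C9 and C1 share the one carbon-carbon double bond of the ring. Two bonds break, C2-C7 and C3-C7, and each is a single bond from a methylene carbon to the carbonyl carbon. C7 departs with O5 as carbon monoxide, `[C-:7]#[O+:5]`, in which C7-O5 rises to a triple bond. The four remaining ring carbons make up the open chain of `[CH2:2]=[C:9](Cl)[C:1](=[CH2:3])c1ccccc1`: C2-C9 rises to a double bond, C1-C3 rises to a double bond, and C9-C1 drops to a single bond. C2 and C3 are now the methylene ends of that chain.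

In this class one molecule passes through the saddle point; level, geometries and harmonic frequencies: B3LYP-D3(BJ)/def2-SVP; an ideal gas, 298.15 K, 1 atm; barriers count from the reactant at its lowest located minimum. From electronic to Gibbs free energy a barrier adds three changes: zero-point energy, thermal enthalpy, and entropy times minus the temperature. This step has an electronic barrier of 56.6 kcal/mol; in free energy it stands at 53.5 kcal/mol: a correction of -3.1 kcal/mol. By itself the entropy term is -0.7 kcal/mol: on one molecule's way to the saddle point, translation and nearly all rotation stay as they were. Among 386 steps of this class the correction runs from -3.6 kcal/mol to -2.4 kcal/mol in four cases of five, with -3.0 kcal/mol as its median; the step told here lies inside that range. An estimate for a further step of the class: its electronic barrier with 3.0 kcal/mol taken off, give or take 0.6 kcal/mol; at least four counted steps in five bear that out. Checked on this step itself: 53.6 kcal/mol from the rule, 53.5 kcal/mol from the calculation, a distance of 0.1 kcal/mol, inside the margin.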